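Take only what the drawing shows, and ask of it what it can really tell. The methyl member runs as `C/[N+:9]([CH2-:4])=[CH:6]/C.C[CH:7]=[CH2:8]>>C[N:9]1[CH2:4][C@@H:7](C)[CH2:8][C@H:6]1C`, and the methylseleno member runs as `C/[N+:9]([CH2-:4])=[CH:6]/C.C[Se][CH:7]=[CH2:8]>>C[Se][C@H:7]1[CH2:4][N:9](C)[C@@H:6](C)[CH2:8]1`. Which groups sit where? The dipole `[CH2-:4]/[N+:9](C)=[CH:6]\C` has a methyl group on N9 and another on C6, and C4 is a methylene end. The alkene is `[CH2:8]=[CH:7]C` in one member and `[CH2:8]=[CH:7][Se]C` in the other. Its C8 is a methylene end as well, and its C7 carries the group that varies. C4-C7 forms and C6-C8 forms, and a ring of five atoms closes. C6-N9 and C8-C7 drop to single bonds. C7 gains a bond in this step, and the one change sits directly on that reacting atom.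

What should such a change do? The forecaster expected the methyl group to do little for the alkene. The forecaster reasoned that selenium would give electron density through its lone pairs and accept it along the carbon-selenium bond. The forecaster reasoned that this push and pull should narrow the frontier orbital gap with the dipole and ease distortion of the alkene. The forecaster expected the methylseleno alkene to have the lower barrier, by a moderate but clear margin.

Unless the sentence names something else, read every energy as electronic energy at ωB97M-V/def2-TZVP on geometries from B3LYP-D3(BJ)/def2-SVP in the gas phase and every barrier as measured from the separated molecules. Each member's transition state is the exo one; the endo paths are not compared here. The blind forecast that the methylseleno member would have the lower barrier holds: the barrier in electronic energy above the separated molecules at ωB97M-V/def2-TZVP//B3LYP-D3(BJ)/def2-SVP in the gas phase for the methylseleno member, 0.6 kcal/mol, is lower than that for the methyl member, 2.5 kcal/mol. On the size of the gap, the blind forecast of 3.0 kcal/mol for the gap by which the methylseleno member would lie below the other, both barriers taken in electronic energy above the separated molecules at ωB97M-V/def2-TZVP//B3LYP-D3(BJ)/def2-SVP in the gas phase, came out 1.1 kcal/mol too large, which counts as a hit. Across the pair, the barrier in electronic energy above the separated molecules at ωB97M-V/def2-TZVP//B3LYP-D3(BJ)/def2-SVP in the gas phase of the methylseleno member lies 1.9 kcal/mol below that of the methyl member.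

Does anything differ at the transition states? Answering that needs a convention. By bond order is meant the Wiberg bond order in the IAO basis, by charge the IAO charge, at B3LYP-D3(BJ)/def2-SVP. The group stands on C7, and the next bond to ask about is C4-C7. How long is it in each member? C4-C7 at the transition state of the methyl member, 2.48 Å, is shorter than that bond at the transition state of the methylseleno member, 2.58 Å. And C6-C8, the bond at the other alkene carbon? C6-C8 at the transition state of the methylseleno member, 2.40 Å, is shorter than that bond at the transition state of the methyl member, 2.44 Å. How evenly do the two bonds change within one member? At the transition state of the methyl member, C6-C8 and C4-C7 are about equally far along, and at the transition state of the methylseleno member, C6-C8 and C4-C7 are about equally far along. Where do the transition states stand on the path? The transition state is early in both members. What charge sits on C7, the atom that carries the group? The charge on C7 at the transition state of the methyl member, -0.15 e, is more positive than that at the transition state of the methylseleno member, -0.31 e. The two members are about the same in the charge on C6, the charge on C4 and the charge on C8, all at the transition state. And where does the step end? The reaction energy in electronic energy between the separate, relaxed molecules of the two sides at ωB97M-V/def2-TZVP//B3LYP-D3(BJ)/def2-SVP in the gas phase for the methyl member, -71.3 kcal/mol, and that for the methylseleno member, -71.5 kcal/mol, are about the same.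

Does the C4-C7 distance go along with the barrier in this pair?

In this pair the lower barrier in electronic energy above the separated molecules at ωB97M-V/def2-TZVP//B3LYP-D3(BJ)/def2-SVP in the gas phase goes with the longer C4-C7 distance at the transition state.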